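`C[CH2:5][OH:3].COC(=O)C[N:9]=[CH2:8]>>C[CH:5]=[O:3].COC(=O)C[NH:9][CH3:8]`

`C[CH2:5][OH:3].CC(C)[N:9]=[CH2:8]>>C[CH:5]=[O:3].CC(C)[NH:9][CH3:8]`

As drawn, from left to right, either reaction is an uncatalysed transfer of two hydrogens from an alcohol to an imine.

The (methoxycarbonyl)methyl member and the isopropyl member share the same alcohol and the same reacting atoms. The alcohol is ethanol, with H3 on oxygen O3 and H5 on carbon C5, the carbon that carries O3. The other partner in each is an imine with a bare methylene end, C8, double-bonded to N9. In both members, H5-C5 and O3-H3 break, while H5-C8 and H3-N9 form. C5-O3 rises to a double bond, and C8-N9 drops to a single bond. The one group that changes sits directly on N9, an atom that gains a bond to the former H3. In the (methoxycarbonyl)methyl member, N9 carries a methylene carbon, and that carbon is bonded to the carbonyl carbon of a methyl ester. In the isopropyl member, N9 carries a carbon bonded to two methyl groups and one hydrogen. The products are acetaldehyde, with C5 and O3 as its carbonyl, and a secondary amine. In that amine C8 is a methyl group on N9, N9 holds the former H3, and the remaining bond from N9 goes to the changed group.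

Gaps of 1.0 kcal/mol or less are left uncalled; all barriers here come from one level, B3LYP-D3(BJ)/def2-SVP, in the gas phase; both kinds of energy are computed on one set of geometries, optimised at B3LYP-D3(BJ)/def2-SVP, with the harmonic frequencies from there; the two barriers have the same kind of zero: the separated molecules; the free energies are for 298.15 K, each molecule taken as an ideal gas at 1 atm; the free energy, unlike the electronic energy, counts that two separate molecules give up free motion to reach one saddle point.

The barriers in electronic energy are 14.1 kcal/mol for the (methoxycarbonyl)methyl member and 17.3 kcal/mol for the isopropyl member; the gap is 3.2 kcal/mol, and the lower barrier is the (methoxycarbonyl)methyl member's.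

The (methoxycarbonyl)methyl member's barrier stands at 25.8 kcal/mol and the isopropyl member's at 27.9 kcal/mol in free energy: the (methoxycarbonyl)methyl member has the lower barrier, by 2.1 kcal/mol.

With the change of the kind of energy the (methoxycarbonyl)methyl member's barrier moves by +11.7 kcal/mol and the isopropyl member's by +10.6 kcal/mol: the gap (the isopropyl member's barrier less the (methoxycarbonyl)methyl member's) goes from +3.2 kcal/mol to +2.1 kcal/mol and so moves by 1.1 kcal/mol.

Among 192 counted pairs that 189 reactions of the class form, 10.4 kcal/mol is the median size of a barrier's move and 0.4 kcal/mol that of a gap's; eight of ten gaps move by 1.0 kcal/mol or less; of the 103 pairs whose gap is called in electronic energy, the order in free energy is the same in 88, the reverse in none and too close to call in 15; the class's count takes in this pair too.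

If a further pair of this class is in question, the gap in electronic energy stands for the gap in free energy, give or take 1.0 kcal/mol in eight cases of ten; a single barrier is another matter: its median move, 10.4 kcal/mol, is at least twice the gap's, 0.4 kcal/mol; these numbers leave aside how near the harmonic treatment comes to the truth.

Worked on this pair: a move of 1.1 kcal/mol, beyond the allowance of 1.0 kcal/mol; and the order stands: the lower barrier is the (methoxycarbonyl)methyl member's in electronic energy and in free energy.

How often such an estimate holds was counted on some computed cases of the class; for further cases it may hold less often.

Outside that comparison, on the same geometries, the more reliable ωB97M-V/def2-TZVP gives electronic barriers of 25.9 kcal/mol for the (methoxycarbonyl)methyl member and 28.7 kcal/mol for the isopropyl member.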